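`CC[C:1](C(=O)OC)=[N+:6]=[N-:7].Cl[C:3]#[CH:2]`

Trust nothing that is not drawn. C1 carries an ethyl group and a methyl ester group and is double-bonded to N6. N6 bears the formal positive charge and is bonded to the terminal nitrogen N7, which bears the formal negative charge. The other molecule is an alkyne of two carbons: C3 carries chlorine, C2 carries hydrogen, and a triple bond joins them. The reaction as drawn is `CC[C:1](C(=O)OC)=[N+:6]=[N-:7].Cl[C:3]#[CH:2]>>CC[C@@:1]1(C(=O)OC)[N:6]=[N:7][CH:2]=[C:3]1Cl`.

As drawn, from left to right, this step is a 1,3-dipolar cycloaddition of a diazo compound to an alkyne.

Now read the two sides atom by atom. Two bonds form, C1-C3 and N7-C2. The new bond C1-C3 joins the carbon with the ester and ethyl groups to the carbon with chlorine. The new bond N7-C2 joins the terminal nitrogen to the carbon with hydrogen. In the drawn product C1, N6, N7, C2 and C3 make a ring of five atoms. C1-N6 drops to a single bond. C3-C2, a triple bond in the alkyne, is a double bond in the ring. The ester group stays on C1 and the chlorine stays on C3, and the drawn product carries no formal charges. C1 is now bonded to four different groups.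

Energies have to come from a calculation. The level is B3LYP-D3(BJ)/def2-SVP in the gas phase and the energies are given in electronic energy, unless something else is named; a barrier is counted from the complex of the two partners. By bond order is meant the Wiberg bond order in the IAO basis.

How long are C1-C3 and N7-C2 on the way up, and what bond order does each carry there? 25% into the stretch of the path in which the bonds change, the electronic energy at B3LYP-D3(BJ)/def2-SVP in the gas phase stands at 18.1 kcal/mol above the complex of the two partners; C1-C3 is 2.35 Å long (bond order 0.21), N7-C2 is 2.32 Å long (0.21).

Where does the transition state lie? The transition state lies at 31% of the stretch of the path in which the bonds change. Judged by how far the bond changes have come at the transition state, 26% on average (under 40% early, over 60% late), the transition state is early; the per cent of the stretch says where it lies on the way, which is another measure.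

And how high does the energy stand at that saddle point? The calculation gives an 18.7 kcal/mol barrier in electronic energy above the complex of the two partners at B3LYP-D3(BJ)/def2-SVP in the gas phase. Beside it stands a 20.9 kcal/mol barrier in electronic energy above the complex of the two partners at ωB97M-V/def2-TZVP//B3LYP-D3(BJ)/def2-SVP in the gas phase. The path has a single stage.

What lengths and bond orders do C1-C3 and N7-C2 reach further along the stretch, and is the energy by then beneath that of the complex? 97% into the stretch of the path in which the bonds change, the electronic energy at B3LYP-D3(BJ)/def2-SVP in the gas phase stands at 36.3 kcal/mol below the complex of the two partners; C1-C3 is 1.57 Å long (bond order 0.94), N7-C2 is 1.56 Å long (1.00).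

Note that the point at 97% of that stretch is not the path's end: its energy stands 8.9 kcal/mol above the minimum at the product end of the path. The step comes out with a -45.2 kcal/mol reaction energy in electronic energy between the minima at the two ends of the path at B3LYP-D3(BJ)/def2-SVP in the gas phase.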